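Take the step as drawn, `CC(=O)c1ccc([C:7]([S:3][CH2:2][CH:4]=[CH2:1])=[CH2:6])cc1>>CC(=O)c1ccc([C:7](=[S:3])[CH2:6][CH2:1][CH:4]=[CH2:2])cc1`, and look at what sits on the reacting atoms. Sulfur S3 joins two carbons: C2, the methylene end of an allyl group, and C7. C7 carries the methylene C6 through a double bond, and it also carries a benzene ring with an acetyl group in the para position. What must change? C6-C1 forms and S3-C2 breaks. C7-S3 rises to a double bond, C2-C4 rises to a double bond, C6-C7 drops to a single bond and C4-C1 drops to a single bond. As drawn, from left to right, this step is a Claisen-type [3,3]-sigmatropic rearrangement of an allyl vinyl or allyl aryl ether, sulfide or amine. At the saddle point the six atoms of the ring lie in a chair.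

What would you expect from the structures alone? The forecaster reasoned that the long, weak bonds of sulfur to carbon should make S3-C2 easier to cleave than the matching bond in an oxygen analogue. It expected a barrier below that of the oxygen analogue. The forecaster argued that swapping a carbon-carbon double bond for a carbon-sulfur double bond should cost energy. The forecaster reasoned that a carbon-carbon single bond replacing a carbon-sulfur single bond should repay that cost, and that conjugation of the aryl ring with the thiocarbonyl should add to the gain. It expected a reaction running downhill.

So how high is the climb? Unless something else is named, an energy here is an electronic energy at ωB97M-V/def2-TZVP on geometries from B3LYP-D3(BJ)/def2-SVP in the gas phase, and a barrier is counted from the reactant at its lowest located minimum. This chair saddle point carries a barrier of 25.6 kcal/mol in electronic energy above the reactant at its lowest located minimum at ωB97M-V/def2-TZVP//B3LYP-D3(BJ)/def2-SVP in the gas phase. The blind forecast of 27.0 kcal/mol for the barrier in electronic energy above the reactant at its lowest located minimum at ωB97M-V/def2-TZVP//B3LYP-D3(BJ)/def2-SVP in the gas phase came out 1.4 kcal/mol too high, which counts as a hit.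

What happens as you leave the bare electronic energy? Next comes a barrier of 25.6 kcal/mol in electronic energy with zero-point energy above the reactant at its lowest located minimum at ωB97M-V/def2-TZVP//B3LYP-D3(BJ)/def2-SVP in the gas phase. Enthalpy gives a barrier of 24.9 kcal/mol in enthalpy above the reactant at its lowest located minimum at ωB97M-V/def2-TZVP//B3LYP-D3(BJ)/def2-SVP in the gas phase. Go on to free energy and you have a barrier of 26.5 kcal/mol in free energy (harmonic, 1 atm) above the reactant at its lowest located minimum at ωB97M-V/def2-TZVP//B3LYP-D3(BJ)/def2-SVP in the gas phase. With the low modes treated after Grimme, you reach a barrier of 26.2 kcal/mol in free energy (low modes after Grimme, 1 atm) above the reactant at its lowest located minimum at ωB97M-V/def2-TZVP//B3LYP-D3(BJ)/def2-SVP in the gas phase. The standard state of a free energy for dissolved molecules is the reference concentration, a mole in each litre, at which every species is counted. The harmonic treatment then gives a barrier of 26.5 kcal/mol in free energy (harmonic, 1 M) above the reactant at its lowest located minimum at ωB97M-V/def2-TZVP//B3LYP-D3(BJ)/def2-SVP in the gas phase. The Grimme treatment gives a barrier of 26.2 kcal/mol in free energy (low modes after Grimme, 1 M) above the reactant at its lowest located minimum at ωB97M-V/def2-TZVP//B3LYP-D3(BJ)/def2-SVP in the gas phase.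

Where do you start the count? You have one molecule here and no partner, so the two zeros on offer are the lowest minimum of the reactant and the minimum at the end of the path. That second zero gives a barrier of 25.6 kcal/mol in electronic energy above the minimum at the reactant end of the path at ωB97M-V/def2-TZVP//B3LYP-D3(BJ)/def2-SVP in the gas phase.

And where does the step lead? The calculation gives a -4.6 kcal/mol reaction energy in electronic energy between the minima at the two ends of the path at B3LYP-D3(BJ)/def2-SVP in the gas phase. The step shows a -2.2 kcal/mol reaction energy in electronic energy between the minima at the two ends of the path at ωB97M-V/def2-TZVP//B3LYP-D3(BJ)/def2-SVP in the gas phase. It also has a -2.2 kcal/mol reaction energy in electronic energy between the separate, relaxed molecules of the two sides at ωB97M-V/def2-TZVP//B3LYP-D3(BJ)/def2-SVP in the gas phase. The blind forecast of -4.0 kcal/mol for the reaction energy in electronic energy between the separate, relaxed molecules of the two sides at ωB97M-V/def2-TZVP//B3LYP-D3(BJ)/def2-SVP in the gas phase came out 1.8 kcal/mol too low, which counts as a hit.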